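What is "the barrier" of the step `[CH3:7][OH:1].COC(=O)C[C@H](C)[CH:5]=[O:8]>>[CH2:7]=[O:1].COC(=O)C[C@H](C)[CH2:5][OH:8]`, and what value does it take under each way of counting it?

Two bonds form, H7-C5 and H1-O8, and two break, H7-C7 and O1-H1. C7-O1 rises to a double bond, and C5-O8 drops to a single bond. H7 thus leaves C7 for C5, and H1 leaves O1 for O8. Methanol, `CO`, ends as formaldehyde, `C=O`, and the aldehyde group of `COC(=O)C[C@H](C)C=O` ends as the primary alcohol group of `COC(=O)C[C@H](C)CO`; the ester group of that molecule is drawn unchanged. As drawn, from left to right, this step is an uncatalysed transfer of two hydrogens from an alcohol to a carbonyl group.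

One saddle point separates these two sides. How high does it stand? What becomes of that height when the kind of energy changes, when the level of theory changes, and when a continuum surrounds the molecules?

What follows is electronic energy at ωB97M-V/def2-TZVP on geometries from B3LYP-D3(BJ)/def2-SVP in the gas phase, with each barrier counted from the separated molecules, wherever nothing else is named. For this step the calculation gives a 30.8 kcal/mol barrier above the separated molecules, in electronic energy at ωB97M-V/def2-TZVP//B3LYP-D3(BJ)/def2-SVP in the gas phase.

Take the kinds of energy first. Zero-point energy comes next, with a 28.7 kcal/mol barrier above the separated molecules, in electronic energy with zero-point energy at ωB97M-V/def2-TZVP//B3LYP-D3(BJ)/def2-SVP in the gas phase. With thermal terms in place, the step carries a 27.4 kcal/mol barrier above the separated molecules, in enthalpy at ωB97M-V/def2-TZVP//B3LYP-D3(BJ)/def2-SVP in the gas phase. The enthalpy of activation is the difference in enthalpy between the saddle point and the separated molecules. Free energy is the next kind, and here the step has a 40.8 kcal/mol barrier above the separated molecules, in free energy (harmonic, 1 atm) at ωB97M-V/def2-TZVP//B3LYP-D3(BJ)/def2-SVP in the gas phase. The treatment of the low modes brings in a 41.2 kcal/mol barrier above the separated molecules, in free energy (low modes after Grimme, 1 atm) at ωB97M-V/def2-TZVP//B3LYP-D3(BJ)/def2-SVP in the gas phase. The standard state is the last choice of this series. For harmonic modes the computed value is a 38.9 kcal/mol barrier above the separated molecules, in free energy (harmonic, 1 M) at ωB97M-V/def2-TZVP//B3LYP-D3(BJ)/def2-SVP in the gas phase. With the low modes treated as before, the step has a 39.3 kcal/mol barrier above the separated molecules, in free energy (low modes after Grimme, 1 M) at ωB97M-V/def2-TZVP//B3LYP-D3(BJ)/def2-SVP in the gas phase.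

Now the geometries stay fixed and only the method of the energy calculation changes. Keeping the structures of the saddle point and of the minima on both sides as B3LYP-D3(BJ)/def2-SVP gave them, the barrier in electronic energy above the separated molecules in the gas phase is 21.4 kcal/mol at B3LYP-D3(BJ)/def2-SVP, 25.3 kcal/mol at B3LYP-D3(BJ)/6-31G(d), 28.3 kcal/mol at M06-2X/6-31G(d), 25.2 kcal/mol at ωB97X-D/def2-SVP and 30.8 kcal/mol at ωB97M-V/def2-TZVP. Taken against the geometry's own level, from B3LYP-D3(BJ)/def2-SVP to B3LYP-D3(BJ)/6-31G(d)//B3LYP-D3(BJ)/def2-SVP the barrier, counted from the separated molecules, rises by 3.9 kcal/mol; both barriers are in electronic energy in the gas phase. In the same comparison, from B3LYP-D3(BJ)/def2-SVP to M06-2X/6-31G(d)//B3LYP-D3(BJ)/def2-SVP the barrier, counted from the separated molecules, rises by 6.9 kcal/mol; both barriers are in electronic energy in the gas phase. Likewise, from B3LYP-D3(BJ)/def2-SVP to ωB97X-D/def2-SVP//B3LYP-D3(BJ)/def2-SVP the barrier, counted from the separated molecules, rises by 3.8 kcal/mol; both barriers are in electronic energy in the gas phase.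

Last comes the medium: how far does a continuum move the barrier? In the first of four treatments, the barrier, counted from the separated molecules, rises by 1.4 kcal/mol on the way from the gas phase into a conductor-like polarizable continuum model of acetonitrile, at B3LYP-D3(BJ)/def2-SVP, in electronic energy. In the second, the barrier, counted from the separated molecules, moves by 0.6 kcal/mol on the way from the gas phase into the SMD (solvation model based on density) continuum model of acetonitrile, at B3LYP-D3(BJ)/def2-SVP, in electronic energy: the two values count as about the same. In the third, the barrier, counted from the separated molecules, moves by 0.9 kcal/mol on the way from the gas phase into a conductor-like polarizable continuum model of toluene, at B3LYP-D3(BJ)/def2-SVP, in electronic energy: the two values count as about the same. In the fourth, the barrier, counted from the separated molecules, moves by 0.6 kcal/mol on the way from the gas phase into the SMD (solvation model based on density) continuum model of toluene, at B3LYP-D3(BJ)/def2-SVP, in electronic energy: the two values count as about the same.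

Where does the step lead? The path shows a reaction energy that comes to 6.7 kcal/mol between the minima at the two ends of the path, in electronic energy at B3LYP-D3(BJ)/def2-SVP in the gas phase. The step has a reaction energy that comes to 6.2 kcal/mol between the minima at the two ends of the path, in electronic energy at ωB97M-V/def2-TZVP//B3LYP-D3(BJ)/def2-SVP in the gas phase.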